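`C/[N+:4]([CH2-:6])=[CH:2]/C.C[C:7]#[C:8]Br`

Which bonds have to be made and which broken between the labelled atoms C2, C6, C7 and C8 of this reaction? The answer starts from the drawing: `C/[N+:4]([CH2-:6])=[CH:2]/C.C[C:7]#[C:8]Br>>C[N:4]1[CH2:6][C:8](Br)=[C:7](C)[C@@H:2]1C`. The step drawn here, read from left to right, is a 1,3-dipolar cycloaddition of an azomethine ylide to an alkyne.

Which molecule brings which atoms? The ylide brings a chain of three atoms, C2, N4 and C6. N4 carries the positive formal charge and C6 the negative one, and C2 stands double-bonded to N4. The two formal charges cancel, leaving the ylide neutral overall. The alkyne brings the triple bond between C7 and C8.

What forms? C2-C7 forms, and C6-C8 forms. These are the two new bonds, and each joins an end of the ylide chain to a carbon of the alkyne.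

What gives way? In the drawing, the changes at the remaining bonds are changes of order. C2-N4 drops to a single bond, and C7-C8 drops to a double bond. C6-N4 is drawn as a single bond on both sides of the arrow.

What do the reacting atoms bear? C2 carries a methyl group and one hydrogen. C6 is a methylene end with two hydrogens. N4, the middle atom of the chain, carries a methyl group. On the alkyne, C7 carries a methyl group and C8 a bromine atom. As drawn, the methyl-bearing C2 meets the methyl-bearing C7, and the methylene end C6 meets the bromine-bearing C8.

What shape do the reacting atoms take on the way? At the saddle point, C2, N4, C6, C8 and C7 form a ring of five atoms.

What stands at the end of the arrow? The product is a ring of five atoms, one nitrogen and four carbons, running N4, C6, C8, C7, C2 and back to N4. Its one double bond lies between C7 and C8, with the bromine atom on C8 and the methyl group on C7. N4 keeps its methyl group, and the drawing shows it with formal charge gone. C2 keeps its methyl group and its hydrogen and is drawn with a defined configuration. C6 stands in the ring as a methylene group.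

A bond's progress is the share made of its change in Wiberg bond order from end to end of the path; the energies, electronic, in the gas phase, at B3LYP-D3(BJ)/def2-SVP, count from the complex of the two partners. 4.3 kcal/mol up to the saddle point, -84.4 kcal/mol from end to end of the path. At the saddle point C2-C7 measures 2.66 Å (bond order 0.15) and C6-C8 measures 2.52 Å (bond order 0.19).

There the two forming bonds have come 16% of their way on the mean; in its class, 123 steps computed alike, the median is 21% and eight of ten lie between 15% and 23%: this step lies at the lower edge of that span, within a point of its end. Of these steps the half with a reaction energy of -67.2 kcal/mol or under has its saddle points at a median of 19%, the other half at 22%: in this class the bonds have come less far at the saddle points of the more downhill steps; this step is of the more downhill half. Beside two other classes computed alike, from the most downhill on, each with its median reaction energy and the median of how far the bonds have come at its saddle points: this step's own class, 123 steps: -67.2 kcal/mol, 21%; 434 steps of the kind a 1,3-dipolar cycloaddition of an azide to an alkene: -21.0 kcal/mol, 35%; 54 steps of the kind an ester pyrolysis (syn elimination of an acid from a carboxylic or carbonic ester): +9.6 kcal/mol, 53%. On a next step of this step's class allow for 6 points to either side of the class's median: eight of ten or more of its steps lie within that; less far the more downhill that next step is.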